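Which bonds change in this step, and how high is its barrier?

Let us start from the drawing: `C[S@@:6](=[O:5])[C:3](C)(C)[CH2:1]C#N>>C[S:6][OH:5].C[C:3](C)=[CH:1]C#N`. As drawn, from left to right, this step is a sulfoxide syn elimination. Look at what sits at the reacting atoms. Sulfur S6 carries a methyl group, the oxygen O5 and the carbon C3. C3 is a quaternary carbon: it bears two methyl groups and is joined to both S6 and C1. Next to it, C1 is a methylene carbon that bears the cyano group and the hydrogen H1. In this step the C3-S6 bond breaks, the H1-C1 bond breaks, the H1-O5 bond forms and O5-S6 drops to a single bond. S6 now bears the methyl group and O5, and O5 bears the former H1. In the other product, C1-C3 rises to a double bond, with two methyl groups on C3 and the cyano group and one hydrogen on C1.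

Counted from the reactant at its lowest located minimum: electronic energies, gas phase, geometries from B3LYP-D3(BJ)/def2-SVP throughout. This step's barrier is 17.1 kcal/mol at B3LYP-D3(BJ)/def2-SVP and 27.4 kcal/mol at ωB97M-V/def2-TZVP: it moves by +10.3 kcal/mol. The moves of 121 steps computed alike in its class have the median +12.1 kcal/mol; eight of ten of those steps lie between +10.0 kcal/mol and +14.5 kcal/mol: this step lies inside that span. For a next step of this class computed alike, add the class's median to its barrier at B3LYP-D3(BJ)/def2-SVP and allow 2.4 kcal/mol either way for the barrier at ωB97M-V/def2-TZVP: among the steps counted the allowance covered eight of ten or more. By themselves this step's two barriers differ by 10.3 kcal/mol; counting the median in, the sum is 29.2 kcal/mol, the distance 1.8 kcal/mol: within the allowance. None of the 121 steps counted is this step.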